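The ring of atoms in which the bonds change is read from the step as drawn: `CC[CH:4]=[N+:6]=[N-:5].NC(=O)[CH:1]=[CH2:8]>>CC[C@@H:4]1[N:6]=[N:5][CH2:8][C@@H:1]1C(N)=O`. The step drawn here, read from left to right, is a 1,3-dipolar cycloaddition of a diazo compound to an alkene. The left side holds two molecules. The diazo compound `CC[CH:4]=[N+:6]=[N-:5]` is an open chain at its reacting end: C4 is doubly bonded to N6, and N6 is doubly bonded to the terminal N5, with a formal positive charge on N6 and a formal negative charge on N5. C4 carries one hydrogen and an ethyl group. The alkene `[CH2:8]=[CH:1]C(N)=O` is acrylamide, a primary amide whose carboxamide group stands on C1, while C8 is the methylene end of the double bond C1-C8. The right side holds one molecule, `CC[C@@H:4]1[N:6]=[N:5][CH2:8][C@@H:1]1C(N)=O`, a five-membered ring of C4, N6, N5, C8 and C1 that bears no formal charges. Two bonds are new on the product side. C4-C1 forms between the ethyl-bearing carbon of the diazo compound and the amide-bearing carbon of the alkene. N5-C8 forms between the terminal nitrogen and the methylene end. C4-N6 drops to a single bond, and C1-C8 drops to a single bond. The ethyl group and the carboxamide group now stand on neighbouring ring carbons. On the product side C4 and C1 are stereocentres, each drawn with a defined configuration. Energies, geometries and harmonic frequencies alike come from B3LYP-D3(BJ)/def2-SVP, gas phase; both reaction energies are differences between the separate, relaxed molecules of the two sides, product side less reactant side; in this class two molecules become one. The electronic reaction energy of this step, -35.7 kcal/mol, becomes -30.5 kcal/mol with zero-point energy: the correction amounts to +5.2 kcal/mol. Every vibration keeps some energy even at absolute zero, its zero-point energy; where two molecules join, part of their translation and rotation turns into new vibrations, which add to the product side's zero-point energy. Over all 22,029 computed steps in which two molecules become one, whatever their class, none larger than 28 non-hydrogen atoms, the corrections centre on a median of +4.5 kcal/mol, with four in five between +3.4 kcal/mol and +5.6 kcal/mol; for a step whose class is not counted, that gives: electronic reaction energy plus 4.5 kcal/mol, margin 1.1 kcal/mol. That count is mostly of cycloadditions, though, and a whole class of any kind can lie outside its margin. +4.9 kcal/mol is the median correction of 719 counted steps of this one class; four in five of them lie from +4.1 kcal/mol to +5.6 kcal/mol; the step told here stands inside that range. The finer rule puts the reaction energy with zero-point energy of a further step of the class at its electronic reaction energy plus 4.9 kcal/mol, margin 0.8 kcal/mol (how far that range reaches from its median); the two margins come from how far the corrections scatter; the error of the level itself is in neither. On this step the coarser rule gives -31.2 kcal/mol against -30.5 kcal/mol computed: 0.7 kcal/mol apart, inside the coarser rule's margin of 1.1 kcal/mol. By the class's rule the estimate is -35.7 kcal/mol plus 4.9 kcal/mol, or -30.8 kcal/mol: a gap of 0.3 kcal/mol to the computed -30.5 kcal/mol, inside that rule's margin of 0.8 kcal/mol; of the two the class's rule lands nearer.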